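On seeing the two structures, the forecaster judged the step to be a dipolar cycloaddition, with the nitrile sulfide as the dipole and the alkyne as its partner. Partner A is `COC(=O)[C:4]#[N+:6][S-:3]`, which bears S3, C4 and N6, and partner B is `C[C:5]#[C:1]C`, which bears C1 and C5. As drawn, the ester group stands on C4, and a methyl group stands on each of C5 and C1. Two bonds form, C4-C5 and S3-C1. The product as drawn holds a five-membered ring.

The forecaster reasoned that the ester group would make C4 the electrophilic end of the dipole. It expected the carbon-carbon bond to be noticeably shorter than S3-C1 at the transition state, because C4 should be the more electrophilic and more compact end. The forecaster pictured sulfur as a large, soft atom with long equilibrium bonds, and it expected S3-C1 to sit considerably longer than C4-C5. On the height of the barrier, the forecaster reasoned that the dipole should be reactive, with a small energy gap to the alkyne, and that the alkyne should need little distortion. It judged that the alkyne would lack a strong activating group, and that this should keep the barrier from being negligible. The forecaster expected the transition state to lie early on the path, because the reaction should be strongly exothermic and the forming bonds should be long there.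

What the calculation gives begins with the shape of the path: the path has a single stage. The optimised structure of the saddle point places C4-C5 at 2.30 Å at the transition state. The forecast of 2.25 Å for C4-C5 came out 0.05 Å too short, which counts as a hit. The sulfur end of the new ring comes next, with S3-C1 at 2.85 Å, and the forecast of 2.65 Å for S3-C1 came out 0.20 Å too short.

Energies enter the discussion from here on, and their convention needs stating: the level is ωB97M-V/def2-TZVP//B3LYP-D3(BJ)/def2-SVP in the gas phase and the energies are given in electronic energy, unless something else is named; a barrier is counted from the separated molecules. Among the frontier orbitals of the separated molecules, partner A has the LUMO of partner A at -2.4 eV at B3LYP-D3(BJ)/def2-SVP, and partner B has the HOMO of partner B at -6.8 eV at B3LYP-D3(BJ)/def2-SVP. Of the two possible pairings, the gap from the HOMO of partner A to the LUMO of partner B at B3LYP-D3(BJ)/def2-SVP, 8.0 eV, is larger than the gap from the HOMO of partner B to the LUMO of partner A at B3LYP-D3(BJ)/def2-SVP, 4.4 eV.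

Distortion and interaction are the next question, and the 14.7 kcal/mol of electronic energy to distort partner A, the 10.3 kcal/mol of electronic energy to distort partner B and the electronic interaction energy of -15.7 kcal/mol between them add up to the barrier of 9.3 kcal/mol in electronic energy above the separated molecules at B3LYP-D3(BJ)/def2-SVP in the gas phase. Between the two molecules, the electronic distortion energy of partner A at B3LYP-D3(BJ)/def2-SVP in the gas phase, 14.7 kcal/mol, is larger than that of partner B, 10.3 kcal/mol. For the step as a whole, the calculation arrives at a -91.0 kcal/mol reaction energy in electronic energy between the separate, relaxed molecules of the two sides at ωB97M-V/def2-TZVP//B3LYP-D3(BJ)/def2-SVP in the gas phase. The step has to clear a barrier of 13.3 kcal/mol in electronic energy above the separated molecules at ωB97M-V/def2-TZVP//B3LYP-D3(BJ)/def2-SVP in the gas phase. The blind forecast of 13.0 kcal/mol for the barrier in electronic energy above the separated molecules at ωB97M-V/def2-TZVP//B3LYP-D3(BJ)/def2-SVP in the gas phase came out 0.3 kcal/mol too low, which counts as a hit.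

By bond order is meant the Wiberg bond order in the IAO basis, by charge the IAO charge, at B3LYP-D3(BJ)/def2-SVP. In these terms, the saddle point has a bond order of 0.24 for C4-C5 at the transition state and a bond order of 0.19 for S3-C1. The two bonds of the original multiple-bond framework appear in the same structure, with a bond order of 2.14 for C4-N6 and a bond order of 2.54 for C5-C1. Expressed as progress, C4-C5 stands at 20% of its change in bond order, and S3-C1 stands at 16% of its change in bond order. The structure has a synchronicity of 0.90 at the transition state. Across the space between the molecules, partner B has given up 0.04 e of charge at the transition state, and partner A has taken up 0.04 e of charge at the transition state. The new ring, once closed, has C4-C5 at 1.44 Å at the product end of the path and S3-C1 at 1.73 Å. The two forming bonds have made 18% of their change in bond order on average at the transition state. On the position of the saddle point along the path, the blind forecast that the transition state would be early holds: the saddle point is early.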